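What does "the barrier" of this step mean, when several numbers can be quoted for one saddle point?

Let us start from the drawing, `CC[N:8]=[N+:3]=[N-:4].C/[CH:2]=[CH:5]/C>>CC[N:8]1[N:3]=[N:4][C@@H:5](C)[C@@H:2]1C`, and read off what sits where. N8 carries an ethyl group, N3 stands in the middle of the azide chain, and N4 at its other end carries no group. On the other partner, C2 and C5 each bear one methyl group and one hydrogen. Two bonds form, N8-C2 and N4-C5. C2-C5 drops to a single bond, and so does N8-N3. The product holds a ring of five atoms.

The step drawn here, read from left to right, is a 1,3-dipolar cycloaddition of an azide to an alkene.

From these structures alone, what might one say? The forecaster reasoned that the orbital match would be poor with no electron-withdrawing group on either partner. It expected a further cost for bending the azide and for bringing two substituted carbons into bonding distance. The forecaster argued that turning two pi bonds into two sigma bonds would release energy. It expected the weak nitrogen-nitrogen single bond of the product and the stabilisation lost by the azide to offset part of that gain. A downhill step was still what it expected.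

Before any number, we fix a convention: unless the sentence names something else, read every energy as electronic energy at ωB97M-V/def2-TZVP on geometries from B3LYP-D3(BJ)/def2-SVP in the gas phase and every barrier as measured from the separated molecules. On that footing the step has a barrier that comes to 20.6 kcal/mol above the separated molecules, in electronic energy at ωB97M-V/def2-TZVP//B3LYP-D3(BJ)/def2-SVP in the gas phase. The blind forecast of 26.0 kcal/mol for the barrier in electronic energy above the separated molecules at ωB97M-V/def2-TZVP//B3LYP-D3(BJ)/def2-SVP in the gas phase came out 5.4 kcal/mol too high.

Every number from here on belongs to that same saddle point, and what varies is the way we count it. Take the starting point. Two partners offer two possible zeros, and the second one is the minimum they reach on meeting. Here the step has a barrier that comes to 24.2 kcal/mol above the complex of the two partners, in electronic energy at ωB97M-V/def2-TZVP//B3LYP-D3(BJ)/def2-SVP in the gas phase. Counted from the complex of the two partners the barrier in electronic energy at B3LYP-D3(BJ)/def2-SVP in the gas phase is 4.9 kcal/mol higher than counted from the separated molecules. The depth of the complex is no sharp number here: in a double-zeta basis close partners borrow each other's basis functions, and that lowers both the complex and the transition state by a few kcal/mol against the separated molecules.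

Now let the structures stand and vary the method. With the saddle point and the minima on both sides kept as optimised at B3LYP-D3(BJ)/def2-SVP, the barrier in electronic energy above the separated molecules in the gas phase comes to 14.7 kcal/mol at B3LYP-D3(BJ)/def2-SVP, 19.6 kcal/mol at M06-2X/6-311+G(d,p), 18.0 kcal/mol at M06-2X/6-31G(d), 18.6 kcal/mol at ωB97X-D/def2-SVP and 20.6 kcal/mol at ωB97M-V/def2-TZVP. Each of these can also be read as a shift. In electronic energy in the gas phase, the change from B3LYP-D3(BJ)/def2-SVP to M06-2X/6-31G(d)//B3LYP-D3(BJ)/def2-SVP raises the barrier, counted from the separated molecules, by 3.3 kcal/mol. Next, in electronic energy in the gas phase, the change from B3LYP-D3(BJ)/def2-SVP to ωB97X-D/def2-SVP//B3LYP-D3(BJ)/def2-SVP raises the barrier, counted from the separated molecules, by 3.9 kcal/mol. Then, in electronic energy in the gas phase, the change from B3LYP-D3(BJ)/def2-SVP to M06-2X/6-311+G(d,p)//B3LYP-D3(BJ)/def2-SVP raises the barrier, counted from the separated molecules, by 4.9 kcal/mol.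

Solvent comes last, and there are four cases to go through. Going from the gas phase to the SMD (solvation model based on density) continuum model of toluene at B3LYP-D3(BJ)/def2-SVP, in electronic energy, moves the barrier, counted from the separated molecules, by 0.3 kcal/mol: the two values count as about the same. Likewise, going from the gas phase to a conductor-like polarizable continuum model of toluene at B3LYP-D3(BJ)/def2-SVP, in electronic energy, moves the barrier, counted from the separated molecules, by 0.8 kcal/mol: the two values count as about the same. In the third case, going from the gas phase to the SMD (solvation model based on density) continuum model of acetonitrile at B3LYP-D3(BJ)/def2-SVP, in electronic energy, moves the barrier, counted from the separated molecules, by 0.2 kcal/mol: the two values count as about the same. In the fourth, going from the gas phase to a conductor-like polarizable continuum model of acetonitrile at B3LYP-D3(BJ)/def2-SVP, in electronic energy, raises the barrier, counted from the separated molecules, by 1.2 kcal/mol.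

So much for the climb; where does the step lead? The path closes with a reaction energy that comes to -28.9 kcal/mol between the minima at the two ends of the path, in electronic energy at ωB97M-V/def2-TZVP//B3LYP-D3(BJ)/def2-SVP in the gas phase. The same path shows a reaction energy that comes to -24.1 kcal/mol between the minima at the two ends of the path, in electronic energy at B3LYP-D3(BJ)/def2-SVP in the gas phase. The step carries a reaction energy that comes to -32.4 kcal/mol between the separate, relaxed molecules of the two sides, in electronic energy at ωB97M-V/def2-TZVP//B3LYP-D3(BJ)/def2-SVP in the gas phase. The blind forecast of -20.0 kcal/mol for the reaction energy in electronic energy between the separate, relaxed molecules of the two sides at ωB97M-V/def2-TZVP//B3LYP-D3(BJ)/def2-SVP in the gas phase came out 12.4 kcal/mol too high.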